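The methyl member: `C[C:6]1=[CH:10]CCCC1=O.FC(F)(F)[C:5](=[O:8])[O:9][OH:2]>>C[C@@:6]12C(=O)CCC[C@@H:10]1[O:2]2.FC(F)(F)[C:5]([OH:8])=[O:9]`

The methoxy member: `CO[C:6]1=[CH:10]CCCC1=O.FC(F)(F)[C:5](=[O:8])[O:9][OH:2]>>CO[C@@:6]12C(=O)CCC[C@@H:10]1[O:2]2.FC(F)(F)[C:5]([OH:8])=[O:9]`

Taken from left to right as drawn, the one reaction is an epoxidation of an alkene by a peracid (the Prilezhaev reaction) and so is the other.

One group is changed between the two structures: the methyl member carries a methyl group on C6, and the methoxy member carries a methoxy group there. On the left-hand side of each reaction stand two molecules. One is a six-membered ring ketone with a double bond between C6 and C10, and C6 is joined directly to the carbonyl carbon. The other is trifluoroperoxyacetic acid, whose chain runs from C5, double-bonded to O8, through O9 to O2, which bears H2. On the right-hand side stand an epoxy ketone and trifluoroacetic acid.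

The right-hand side has three bonds that the left-hand side lacks: C6-O2 and C10-O2, which close a three-membered ring with O2 as its bridge, and H2-O8. Two bonds are gone: O2-H2 and O2-O9. C6-C10 drops to a single bond, C5-O8 drops to a single bond, and O9-C5 rises to a double bond. All of this is the same for the methyl member and the methoxy member.

The changed group is bound to C6 through its carbon in the methyl member and through its oxygen in the methoxy member. It stands on an atom whose bonds change: on the left-hand side at an end of the double bond, on the right-hand side in the three-membered ring.

The four numbers rest on the structures optimised in the gas phase; for both members the reaction energy is taken between the separate, relaxed molecules of the two sides, right-hand side less left-hand side; two reaction energies within 1.0 kcal/mol of each other are too close to call; otherwise the more negative one is named as the lower; only the medium changes; the reaction energies stay electronic and at B3LYP-D3(BJ)/def2-SVP.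

The reaction energies in the gas phase are -49.6 kcal/mol (the methyl member) and -52.1 kcal/mol (the methoxy member): a difference of 2.5 kcal/mol, and the methoxy member lies lower.

The methyl member has a reaction energy of -52.5 kcal/mol in a conductor-like polarizable continuum model of acetonitrile, the methoxy member one of -53.0 kcal/mol; neither is named as the lower, since 0.5 kcal/mol is too close to call.

Subtracting the methyl member's reaction energy from the methoxy member's gives the energy of a formal exchange: the methoxy member's reaction forwards, the methyl member's backwards.

On going from the gas phase to the conductor-like model of acetonitrile the reaction energy of the methyl member shifts by -2.9 kcal/mol, the one of the methoxy member by -0.9 kcal/mol; the difference was -2.5 kcal/mol and becomes -0.5 kcal/mol: a change of 2.0 kcal/mol.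

From 412 reactions of this class 570 pairs were formed and counted: this change of medium shifts a reaction energy by 2.7 kcal/mol and the difference within a pair by 0.3 kcal/mol, median sizes; in eight pairs out of ten the difference changes by at most 0.8 kcal/mol; a lower member is named in the gas phase in 314 pairs; in the conductor-like model of acetonitrile that member stays lower in 288, gives way in none, and the call is too close in 26; this pair is part of that count.

For a pair of the class that was not counted, the difference in the gas phase is kept as the estimate in the conductor-like model of acetonitrile, with 0.8 kcal/mol either way covering eight cases out of ten; of the 314 ranked pairs the ranking survives in 288; single reaction energies are shifted at least twice as much, 2.7 kcal/mol against 0.3 kcal/mol in the median; the accuracy of the continuum model is not what these counts test.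

For this pair the rule is off by 2.0 kcal/mol, a miss outside the 0.8 kcal/mol that covers eight pairs in ten; in the gas phase the lower reaction energy belongs to the methoxy member; in the conductor-like model of acetonitrile the call is too close.

How often such an estimate holds was counted on some computed cases of the class; for further cases it may hold less often.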